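In `N#CC[C:8](=[O:4])[SiH3:5]`, the carbonyl carbon C8 is double-bonded to O4 and carries two further groups: a silyl group, in which Si5 bears three hydrogens, and a methylene group that links it to a cyano group. O4 is terminal in this molecule, bonded to C8 alone. The step as drawn, with its reacting atoms labelled, is `N#CC[C:8](=[O:4])[SiH3:5]>>N#CC[C:8][O:4][SiH3:5]`. As drawn, from left to right, this step is a 1,2-shift of silicon from carbon to oxygen in an acylsilane. The product `N#CC[C:8][O:4][SiH3:5]` is a siloxycarbene: C8 is drawn with two single bonds and no hydrogen, one to the methylene group and one to O4. O4 now bridges C8 and Si5. On the product side, Si5-O4 is the new bond. The Si5-C8 bond is gone from that side. C8-O4 drops to a single bond. The geometries come from B3LYP-D3(BJ)/def2-SVP and stay the same at both levels; the comparison is of electronic energies in the gas phase; each reaction energy is taken between the reactant and the product, each at its lowest located minimum. This step's reaction energy is 34.4 kcal/mol at B3LYP-D3(BJ)/def2-SVP and 27.9 kcal/mol at ωB97M-V/def2-TZVP: a shift of -6.5 kcal/mol. Over 105 counted steps of this class, shifts run from -6.9 kcal/mol to -6.3 kcal/mol in eight cases of ten, with a median of -6.6 kcal/mol; this step, one of those counted, lies inside that span. As to a further step of the class, the class's rule gives that step's reaction energy at ωB97M-V/def2-TZVP as the one at B3LYP-D3(BJ)/def2-SVP less 6.6 kcal/mol, usually to within 0.3 kcal/mol (how far that span reaches from its median); that margin is on the change of level alone. On this step: 34.4 kcal/mol less 6.6 kcal/mol gives 27.8 kcal/mol; the calculation at ωB97M-V/def2-TZVP has 27.9 kcal/mol; the two values lie 0.1 kcal/mol apart, inside the margin.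

How often such an estimate holds was counted on some computed cases of the class; for further cases it may hold less often.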